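Start with the drawn structures, and read them with me: `NC[C@H]1O[C@@H]([C@H:4]([NH2:2])[C@@H](O)[C@@H]1O)O[C@H]1[C@H](N)C[C@@H](CO)NCC1.c12c(C([N:9](C1=O)[O:6])=O)cccc2>>C([C@H]1O[C@@H]([C:4]([C@@H](O)[C@@H]1O)[NH2:2])O[C@H]1[C@@H](C[C@H](NCC1)CO)N)N.C1(=O)[N:9](C(=O)c2c1cccc2)[OH:6]`. On the left you have the substrate and the phthalimide oxyl. The substrate carries a six-membered ring with one ring oxygen, and a second ring holds a nitrogen. Now find C4: it bears the amino nitrogen N2 and the hydrogen H4, and its neighbours are the acetal carbon and a carbon with a hydroxyl group. In the partner, O6 sits on N9, and N9 stands between two carbonyl groups. What changes between left and right? C4-H4 breaks and H4-O6 forms. As drawn, the step is a hydrogen atom transfer to the phthalimide N-oxyl radical.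

What could you work out from the drawings alone? The forecaster had the drawings, the changing bonds, the method and what was asked, but no number. The forecaster reasoned that the lone pair on the amino nitrogen would weaken the C4-H4 bond by delocalising into the developing radical centre. It reasoned that the imide should make the oxyl a fairly stabilised, electrophilic abstractor, and that the new oxygen-hydrogen bond would be only moderately strong. The forecaster thought that the same donation would suit partial positive charge on the substrate and partial negative charge on the oxyl oxygen. Against this, it expected the two neighbouring carbons to withdraw electron density, and it thought that the ring would limit the alignment of the lone pair. The forecaster assumed that the partners would give up some of their binding to bring the oxygen to the hydrogen in a nearly linear arrangement. It judged that oxyl radicals of this type would need a real activation energy even for activated carbon-hydrogen bonds. For the geometry, the forecaster assumed about equal fractional progress in both bonds at the saddle point. It reasoned that oxygen-hydrogen bonds would be naturally shorter, which would leave H4-O6 slightly the shorter of the two in absolute terms.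

So what comes out? The measure is gas-phase electronic energy, from the partners' complex. The source of both energies and geometries is the neural network potential OrbMol v2. The potential was built to copy ωB97M-V/def2-TZVPD. A small network taught on similar steps at the potential's target DFT level corrected the electronic energies. The energy balance of the step stands at a 3.6 kcal/mol reaction energy between the two end minima, where the products stay together as one complex. And the climb? The calculation arrives at a 14.1 kcal/mol barrier, and the blind forecast of 13.0 kcal/mol for the barrier proved 1.1 kcal/mol too low. One arrangement and conformer of the partners was followed, and a lower one may exist.

Now turn to the geometry, and look at the neighbours of the moving hydrogen. On the substrate side, the optimised structures have C4-N2 measuring 1.46 Å at the start of the path, C4-N2 measuring 1.40 Å at the saddle point and C4-N2 measuring 1.38 Å at the product end of the path. On the oxyl side, you read N9-O6 measuring 1.25 Å at the path's start, N9-O6 measuring 1.32 Å in the transition state and N9-O6 measuring 1.36 Å at the product end.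

What about the bond that breaks? The computed structures show a C4-H4 length of 1.10 Å at the reactant end of the path and C4-H4 measuring 1.25 Å in the transition structure. The guess of 1.28 Å for C4-H4 was 0.03 Å too long.

And the bond that forms? Here you find H4-O6 at 0.99 Å at the end of the path and H4-O6 measuring 1.34 Å in the transition state. The guess of 1.22 Å for H4-O6 ended up 0.12 Å too short. Zero-point energy is missing from the electronic energies, while a hydrogen moves in this step.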